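We put one drawing on the board and read it atom by atom: `C[C:9]12C[CH:11]1[CH:5]=[N:13]2>>C[C:9]1=[N:13][CH:5]=[CH:11]C1`. Four atoms carry labels. C9 is a ring carbon with no hydrogen of its own; it bears the methyl group and is bonded to the unlabelled methylene carbon, to C11 and to N13. C11 is a methine carbon, bonded to the same methylene carbon, to C9 and to C5. C5 is an imine carbon with one hydrogen, doubly bonded to N13, and N13 is the imine nitrogen, whose single bond goes back to C9. We see two rings that share an edge: a three-membered ring of C9, the methylene carbon and C11, and a four-membered ring of C9, C11, C5 and N13. The shared edge is C9-C11, and this bond breaks. C9-N13 rises to a double bond, C5-N13 drops to a single bond, and C5-C11 rises to a double bond. What we are left with is `C[C:9]1=[N:13][CH:5]=[CH:11]C1`, one five-membered ring of C9, N13, C5, C11 and the methylene carbon. No bond forms. All seven hydrogens stay where they are: three in the methyl group, two in the methylene group, one on C11 and one on C5.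

Now we draw the other one: `[H]/[N:3]=[C:1](C)/[CH:6]=[C:14](/O)[CH:10](N)O>>C/[C:1]([NH2:3])=[CH:6]/[C:14](O)=[C:10](\N)O`. Here five atoms carry labels, and the molecule is an open chain. N3 is an imine nitrogen with one hydrogen, doubly bonded to C1. C1 bears a methyl group and is singly bonded to C6. C6 is a methine carbon, doubly bonded to C14, and C14 bears a hydroxyl group. C10 ends the chain: a saturated carbon with an amino group, a hydroxyl group and the hydrogen H10. C10-H10 breaks and N3-H10 forms, which takes the hydrogen from the carbon at one end of the chain to the nitrogen at the other end. C10-C14 rises to a double bond, C14-C6 drops to a single bond, C1-C6 rises to a double bond, and C1-N3 drops to a single bond. At the saddle point the reacting atoms N3, C1, C6, C14, C10 and H10 form a ring of six atoms. The product `C/[C:1]([NH2:3])=[CH:6]/[C:14](O)=[C:10](\N)O` has no imine left: N3 is now a primary amino group on C1, and C10 is an alkene carbon that keeps its amino and hydroxyl groups. Of the ten bonds to hydrogen in the chain, nine stay where they are: three in the methyl group, one on C6, one on N3, two in the amino group and one in each hydroxyl group.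

We step back and look at both drawings. In both, the carbon-nitrogen double bond of the start is drawn single at the end, and the bonds next to it along a run of neighbouring atoms are redrawn as well, single to double and double to single. In both, nothing leaves and nothing is added. They part in much else. The first reaction starts from a bicyclic molecule of five carbons and one nitrogen and opens the edge that its two rings share; the second reaction starts from an open chain of five carbons, two nitrogens and two oxygens and hands a hydrogen from end to end. The bicycle ends with a new imine at the methyl-bearing carbon, the chain with no imine at all. Sorting the two by what goes in, what comes out and which atoms take part, one or more of the bonds that form or break in the second reaction end at a hydrogen atom, in the first reaction none does; both start from one molecule and end as one.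

All barriers here stand at ωB97M-V/def2-TZVP on geometries from B3LYP-D3(BJ)/def2-SVP in the gas phase; each barrier is counted from the minimum at the reactant end of the path. Temperature 298.15 K; zero-point and thermal terms from a frequency calculation at B3LYP-D3(BJ)/def2-SVP. The first reaction's barrier in kcal/mol: electronic energy 25.1; with zero-point energy 23.1; enthalpy 23.1; free energy (harmonic, 1 atm) 23.0; free energy (low modes after Grimme, 1 M) 23.0. The second reaction's barrier in kcal/mol: electronic energy 28.8; with zero-point energy 25.2; enthalpy 25.0; free energy (harmonic, 1 atm) 25.6; free energy (low modes after Grimme, 1 M) 25.4. Each drawing has one molecule on the left of its arrow. A move of the standard state from 1 atm to 1 M changes neither free-energy barrier: one species goes in and one saddle point comes out in each reaction. The low modes' treatment after Grimme moves the first reaction's barrier by 0.0 and the second's by -0.2 kcal/mol in the last step, apart from the standard state.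

Setting the opening of the bicycle beside the hydrogen shift along the chain, the calculation finds that in electronic energy the second reaction's barrier is the higher by 3.7 kcal/mol, in free energy (low modes after Grimme, 1 M) by 2.4 kcal/mol: the gap has shrunk by 1.3 kcal/mol. For the ring opening, where the bond that breaks joins two carbons, -2.0 kcal/mol is the first reaction's zero-point step; the 5,257 reactions from one molecule with no hydrogen among the atoms whose bonds form or break have a median of -1.9, with the first tenth at -3.3 and the last at -0.8 kcal/mol: it lies between the two tenths. With H10 going from C10 to N3, -3.6 kcal/mol is the second reaction's zero-point step; the 624 reactions from one molecule, where a hydrogen goes from carbon to nitrogen, have a median of -3.9, with the first tenth at -4.9 and the last at -3.1 kcal/mol: it lies between the two tenths. Put the bicycle and its seven untouched bonds to hydrogen beside the chain and its travelling hydrogen: adding zero-point energy moves the second reaction's barrier by -3.6 and the first reaction's by -2.0 kcal/mol: the second reaction's step is the lower by 1.6 kcal/mol. Counting bonds to hydrogen off the drawings gives seven in the bicycle and ten in the chain, and above 2,500 cm-1 the first reaction has seven modes in the reactant and seven at the saddle point, the second ten and nine; in both the first count equals the number of bonds to hydrogen atoms. C10-H10 breaks in the chain, and in the calculation of the two zero-point steps the modes above 2,500 cm-1 give -0.1 in the first reaction and -4.4 kcal/mol in the second, 4.3 kcal/mol apart, the lower in the second reaction; all other modes together give -1.9 in the first and +0.8 kcal/mol in the second. Our pair has company: as in 79 of 100 pairs of this kind, the reaction with a hydrogen among the atoms whose bonds form or break has the lower zero-point step. In the second reaction the bond to hydrogen that is being broken has lost its stiff stretch at the saddle point: that motion has become the way over the barrier; half a quantum of a stretch near 3,000 cm-1, some 4 kcal/mol, is no longer there to be paid.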